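Let us begin with what the forecaster had in front of it: the two structures and the bonds that change, and no number from the calculation. Here is what we put on the board: `c12[n:3]ccc(C)c1c(O)cc(-c1cc(Cl)ccc1)n2.c1c(ccc(F)c1)[CH2:4][Br:9]>>c1c(cccc1Cl)-c1cc(c2c(n1)[n+:3](ccc2C)[CH2:4]c1ccc(F)cc1)O.[Br-:9]`.

We read it off together. On the left stand the substrate, a fused pair of six-membered rings with the ring nitrogen N3, and the fluorobenzyl bromide, whose methylene carbon C4 carries Br9. On the right N3 bears a formal positive charge, and Br9 appears as bromide. N3-C4 forms and C4-Br9 breaks. Two neutral partners stand on the left, and a cation and an anion stand on the right.

In kind, the step is a halide displacement at carbon by a pyridine-type nitrogen.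

The forecaster reasoned that N3 would attack C4 from the back and expel bromide. It reasoned that the growing separation of charge would have only the attraction within the pair to offset it, and it expected a barrier raised on that account. The forecaster thought the benzylic ring should lower the barrier by delocalising charge at C4. The methyl group was thought to make N3 slightly more nucleophilic. The forecaster judged that the neighbouring ring nitrogen should cost a small penalty through repulsion and withdrawal. For the transition state the forecaster expected a late position. It expected C4-Br9 stretched well beyond its normal length. It expected N3-C4 clearly longer than in the product.

Now we turn to the calculation.

The source of both geometries and energies is a neural network potential, OrbMol v2.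

Barriers start from the partners' complex, in gas-phase free energy (low modes after Grimme, 1 atm and 298 K), where nothing else is named.

We ask about the height of the step. The computation finds a barrier of 32.6 kcal/mol. The blind forecast of 23.0 kcal/mol for the barrier ended up 9.6 kcal/mol too low. The path was followed from one starting conformer.

Next we look at the bonds themselves. Charges and Wiberg bond orders are from GFN2-xTB. How far have the two bonds come at the transition state? Here we find N3-C4 with a bond order of 0.43 at the saddle point, and beside it C4-Br9 with a bond order of 0.36. And where has the charge gone? Between the two partners, the substrate has given up charge at the transition state, and the fluorobenzyl bromide has taken up charge at the transition state.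

We take the breaking bond now. In the reactant we read C4-Br9 at 1.96 Å at the start of the path. The optimised saddle point shows C4-Br9 at 2.63 Å at the saddle. The forecast of 2.55 Å for C4-Br9 was 0.08 Å too short.

That leaves the forming bond. In the product we read N3-C4 at 1.47 Å at the end of the path. The saddle point has N3-C4 of length 1.92 Å at the transition state. The guess of 2.03 Å for N3-C4 ended up 0.11 Å too long. The potential stands in for ωB97M-V with def2-TZVPD.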